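`C=[C:9]=[C:6]([C-:2]=[NH2+:5])[C:3](=C)N`

Next to the reacting carbons sit an amino group and a methylene end, both on C3, and a positively charged nitrogen, N5, double-bonded to C2: `C=[C:9]=[C:6]([C-:2]=[NH2+:5])[C:3](=C)N>>C=[C:9]=[C:6]=[C:2]([C:3](=C)N)[NH2:5]`. A carbon-carbon bond forms, a carbon-carbon bond breaks, a carbon-carbon single bond becomes a double bond and a carbon-nitrogen double bond becomes a single bond: this step and the other members of its class, steps that start from one molecule, taken from a public data set and computed anew, share this pattern of bonds. The class takes in which changing bonds share an atom and leaves out all else in a structure; in size the members go up to 10 non-hydrogen atoms. In the reactant, C6 is the hub of the molecule, with three carbon neighbours: C2, C3 and C9. C6 is double-bonded to C9, and C9 is in turn double-bonded to a terminal methylene, an allene unit at that end of the chain. C3 has three links to heavy atoms: its single bond to C6, an amino group, and a double bond to its methylene end. C2 is drawn with a formal negative charge and no hydrogen, and its two neighbours are C6 and N5. N5 carries two hydrogens and the formal positive charge. In the step, C2-C3 forms and C3-C6 breaks, which passes C3 and its substituents from C6 across to the adjacent C2. C2-N5 drops to a single bond and C2-C6 rises to a double bond. At the saddle point, C2, C3 and C6 form a ring of three atoms. New in the product is an unbroken run of three double bonds from the terminal methylene through C9 and C6 to C2, with no formal charges on any atom; C2 now bears the amino group of N5 and the C3 unit. Gas phase, electronic energies, barriers from the minimum at the reactant end of the path; the geometries come from B3LYP-D3(BJ)/def2-SVP. This step's barrier reads 34.1 kcal/mol at B3LYP/def2-SVP and 34.9 kcal/mol at B3LYP-D3(BJ)/def2-SVP, a move by +0.8 kcal/mol. The 137 steps of its class computed alike show +0.2 kcal/mol in the median for that change, eight of ten between -0.4 kcal/mol and +0.6 kcal/mol: this step lies over the upper end of that span. The class's median move is small, +0.2 kcal/mol, so it is the allowance that counts; for a next step computed alike expect the barrier at B3LYP-D3(BJ)/def2-SVP within 0.6 kcal/mol of its barrier at B3LYP/def2-SVP plus the class's median: it held in eight of ten or more of these steps. If nothing is added, this step's barrier at B3LYP/def2-SVP is 0.8 kcal/mol off the one at B3LYP-D3(BJ)/def2-SVP; with the median added the sum reads 34.3 kcal/mol and misses by 0.6 kcal/mol: within the allowance; that allowance is the span's longer side from the median: a step can lie beyond the end nearer the median and within the allowance. This step is itself among the 137 steps counted.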